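Start with the bonds that have to be made and broken in `[N-:1]=[N+:3]=[O:8].C[C:7](C1CC1)=[CH2:4]>>C[C@@:7]1(C2CC2)[N:1]=[N:3][O:8][CH2:4]1`: O8-C4 and N1-C7 are new on the product side, and no pair of atoms bonded on the left comes apart. As drawn, from left to right, this step is a 1,3-dipolar cycloaddition of nitrous oxide to an alkene. What do you have on the left? Nitrous oxide, `[N-:1]=[N+:3]=[O:8]`, is a three-atom chain with N3 in the middle, a formal negative charge on N1 and a formal positive charge on N3. Its partner, `C[C:7](C1CC1)=[CH2:4]`, is an alkene: C4 is a methylene end with two hydrogens, double-bonded to C7, and C7 carries a methyl group and a cyclopropyl group. What becomes of the double bonds at the reacting atoms? C4-C7 drops to a single bond, and O8-N3 drops to a single bond. And on the right? You have one molecule, `C[C@@:7]1(C2CC2)[N:1]=[N:3][O:8][CH2:4]1`, a five-membered ring of C7, N1, N3, O8 and C4, with a double bond between N1 and N3 and no formal charges. C7 is drawn there as a stereocentre.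

The comparison is of electronic energies in the gas phase; by reaction energy is meant the difference between the separate, relaxed molecules of the two sides; the geometries come from B3LYP-D3(BJ)/def2-SVP and stay the same at both levels. From B3LYP-D3(BJ)/def2-SVP to ωB97M-V/def2-TZVP this step's reaction energy goes from -8.2 kcal/mol to -12.7 kcal/mol; the shift is -4.5 kcal/mol. For this class (284 counted steps), the median shift is -4.8 kcal/mol and eight of ten fall between -6.0 kcal/mol and -3.9 kcal/mol; this step, one of those counted, lies inside that span. On a further step of the class, take 4.8 kcal/mol off its reaction energy at B3LYP-D3(BJ)/def2-SVP to estimate the one at ωB97M-V/def2-TZVP, give or take 1.2 kcal/mol (how far that span reaches from its median); the margin tells how well the one level can stand in for the other in this class, not how accurate either is. This step by the rule: -8.2 kcal/mol less 4.8 kcal/mol comes to -13.0 kcal/mol; the calculation at ωB97M-V/def2-TZVP has -12.7 kcal/mol, 0.3 kcal/mol away, inside the margin; taken over unchanged, the value at B3LYP-D3(BJ)/def2-SVP would lie 4.5 kcal/mol from the one at ωB97M-V/def2-TZVP.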